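What's drawn: `C=C[N:2]=[N+:9]=[N-:5].CCOC(=O)[CH:1]=[C:3](C)C>>C=C[N:2]1[N:9]=[N:5][C:3](C)(C)[C@H:1]1C(=O)OCC`. That is the vinyl member, with the vinyl group on N2, the substituted end of the azide `C=C[N:2]=[N+:9]=[N-:5]`. N9 is the central nitrogen and N5 the terminal one. The alkene `CCOC(=O)[CH:1]=[C:3](C)C` has the ester group on C1 and two methyl groups on C3. Two bonds form, N2-C1 and N5-C3. C1-C3 drops to a single bond, and N2-N9 drops to a single bond. The ring of the product holds five atoms: N2, N9, N5, C3 and C1.

The cyanomethyl member swaps one thing: its azide is `N#CC[N:2]=[N+:9]=[N-:5]`. The alkene stays as it is, and the group that varies still stands on N2, an atom that gains a bond in this step. In the vinyl member a carbon of the double bond is bonded straight to N2. In the cyanomethyl member a methylene stands on N2, and the cyano group sits on that methylene.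

From the structures one would expect the azide's filled pi system to give electrons to the empty pi orbital of the alkene. The forecaster reasoned that the cyano group would pull density through its methylene and make the azide a poorer donor. The forecaster argued that the vinyl group would extend the conjugated system and raise the azide's donor level. The forecaster concluded that the vinyl member should have the lower barrier. The forecaster judged that the methylene spacer would buffer the gap between the two members.

For the energies, the level is ωB97M-V/def2-TZVP//B3LYP-D3(BJ)/def2-SVP in the gas phase, the energies are given in electronic energy and a barrier is counted from the separated molecules, unless something else is named. The blind forecast that the vinyl member would have the lower barrier does not hold: the barrier in electronic energy above the separated molecules at ωB97M-V/def2-TZVP//B3LYP-D3(BJ)/def2-SVP in the gas phase for the cyanomethyl member, 19.9 kcal/mol, is lower than that for the vinyl member, 21.7 kcal/mol. Now the gap itself. The blind forecast of 1.5 kcal/mol for the gap by which the vinyl member would lie below the other, both barriers taken in electronic energy above the separated molecules at ωB97M-V/def2-TZVP//B3LYP-D3(BJ)/def2-SVP in the gas phase, came out 3.3 kcal/mol too large. In the calculation, the barrier in electronic energy above the separated molecules at ωB97M-V/def2-TZVP//B3LYP-D3(BJ)/def2-SVP in the gas phase of the vinyl member lies 1.8 kcal/mol above that of the cyanomethyl member.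

Next, the transition states, one member at a time. Vinyl member: the reacting atoms form a ring of five atoms, and the carbonyl group on C1 is s-cis. Cyanomethyl member: a ring of five reacting atoms again, and s-cis at the carbonyl group on C1.

The varied group stands on N2. The bond to ask about next is N2-C1, then N5-C3 at the terminal nitrogen. Bond orders are Wiberg bond orders in the IAO basis and charges are IAO charges, at B3LYP-D3(BJ)/def2-SVP. The two members are about the same in the share of its change in bond order that N2-C1 has made, the share of its change in bond order that N5-C3 has made, the charge on N5, the charge on C1 and the charge on C3, all at the transition state. On N2 itself, the charge on N2 at the transition state of the cyanomethyl member, -0.19 e, is more negative than that at the transition state of the vinyl member, -0.16 e. As for the position along the path, the transition state is early in both members.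

The step ends at `C=CN1N=NC(C)(C)[C@H]1C(=O)OCC` and `CCOC(=O)[C@H]1N(CC#N)N=NC1(C)C`. For these two end points, the reaction energy in electronic energy between the separate, relaxed molecules of the two sides at ωB97M-V/def2-TZVP//B3LYP-D3(BJ)/def2-SVP in the gas phase for the cyanomethyl member, -33.8 kcal/mol, is lower than that for the vinyl member, -31.9 kcal/mol.

A second pair of barriers, for my later reference: the barrier in electronic energy above the separated molecules at B3LYP-D3(BJ)/def2-SVP in the gas phase for the cyanomethyl member, 13.9 kcal/mol, is lower than that for the vinyl member, 15.2 kcal/mol.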